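`C1CO[B:5]([CH2:7][CH:8]=[CH2:6])O1.FC[CH:2]=[O:3]`

A ring of six reacting atoms, C2, O3, B5, C7, C8 and C6, carries the bond changes of this step: `C1CO[B:5]([CH2:7][CH:8]=[CH2:6])O1.FC[CH:2]=[O:3]>>FC[C@H:2]([CH2:6][CH:8]=[CH2:7])[O:3][B:5]1OCCO1`. As drawn, from left to right, this step is an allylboration of an aldehyde. On the left stands `[CH2:6]=[CH:8][CH2:7][B:5]1OCCO1`, the allyl boronic ester of ethylene glycol, in which boron B5 is part of a five-membered ring and carries the allyl chain through C7. Within that chain C7 is singly bonded to C8, and C8 is doubly bonded to the terminal methylene carbon C6. The partner, `[O:3]=[CH:2]CF`, is fluoroacetaldehyde, an aldehyde whose carbonyl carbon C2 bears a fluoromethyl group and is doubly bonded to O3. Neither reactant has a stereocentre as drawn. On the right stands a single molecule, `[CH2:7]=[CH:8][CH2:6][C@@H:2](CF)[O:3][B:5]1OCCO1`, a borate ester of a homoallylic alcohol. Two bonds are new in it: C6-C2 joins the terminal methylene carbon of the allyl chain to the aldehyde carbon, and B5-O3 ties the aldehyde oxygen to boron. One bond is gone, for C7-B5 breaks. O3-C2 drops to a single bond, C6-C8 drops to a single bond, and C8-C7 rises to a double bond, which leaves C7 as the terminal carbon of the alkene. C2 bears four different groups on this side, and the product is drawn with one configuration at that carbon. Everything here is at B3LYP-D3(BJ)/def2-SVP in the gas phase, the geometries and harmonic frequencies too; both reaction energies are taken between the separate, relaxed molecules of the two sides, the reactant side's energy being taken off the product side's; the class is one in which two molecules become one; free energies are for ideal gases at 298.15 K, each species at 1 atm. For this step the calculation gives a reaction energy of -47.8 kcal/mol in electronic energy and of -28.6 kcal/mol in free energy: its correction is +19.2 kcal/mol. Two molecules end as one, so free motion has turned into vibration: the entropy term alone comes to +15.5 kcal/mol; zero-point energy and thermal enthalpy make up the other +3.7 kcal/mol of the correction. Class aside, over 22,021 computed steps in which two molecules become one, none larger than 28 non-hydrogen atoms, the median correction is +18.1 kcal/mol, four in five from +16.1 kcal/mol to +19.7 kcal/mol; a step of an unknown class can go by this: add 18.1 kcal/mol to its electronic reaction energy, give or take 2.0 kcal/mol. That margin comes from the classes counted, most of them cycloadditions, and does not hold for every class: many steps that join two molecules add only about 15 kcal/mol. Among 98 counted steps of this class the median correction is +16.9 kcal/mol; +15.9 kcal/mol to +18.5 kcal/mol holds four in five; the step told here stands over that range. The finer rule puts the reaction energy in free energy of a further step of the class at its electronic reaction energy plus 16.9 kcal/mol, margin 1.6 kcal/mol, as far as that range reaches from the median; it is the correction's spread that the margin measures: how accurate the reaction energy is at this level is another matter. Worked on this step, the rule by the count of molecules gives -29.7 kcal/mol; computed: -28.6 kcal/mol; 1.1 kcal/mol apart, inside the count's margin of 2.0 kcal/mol. By the class's median, -47.8 kcal/mol plus 16.9 kcal/mol, the estimate for this step is -30.9 kcal/mol: a gap of 2.3 kcal/mol to the computed -28.6 kcal/mol, outside the class's margin of 1.6 kcal/mol; of the two the rule by the count of molecules lands nearer.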